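The forecaster pictured a ring the moment it saw the structures. The starting material is `[H]/N=C(\CC)OC(=C)C`, written with labels as `[H]/N=[C:1](/[O:4][C:2](=C)C)[CH2:6][CH3:5]`. It carries an ethyl group on C1, made of C6 and C5, and an isopropenyl group bound through C2 to O4. The products are ethylene `[CH2:5]=[CH2:6]`, propene `C=[CH:2]C` and `N=[C:1]=[O:4]`. Read off the drawings, H5 has to leave C5 and end up on C2. The bond C2-H5 forms, and three bonds break, namely C5-H5, C6-C1 and C2-O4. The atoms H5, C5, C6, C1, O4 and C2 can be joined up into a ring of six.

The forecaster reasoned that all of this would happen in one cyclic motion, with the hydrogen handed across the ring while the fragments part. It thought such fragmentations should be costly, because a saturated bond from carbon to hydrogen and a bond between two carbons would have to be given up against new bonds that would be only partly made. The forecaster argued that the nitrogen lone pair and the growing cumulene should help on the C1 and O4 side. It reasoned that C2 should take up hydrogen readily because the double bond of the isopropenyl group would be kept and need not be created. The forecaster concluded that the barrier should lie somewhat below what it thought usual for a plain reaction of this type. On the geometry, the forecaster expected the hydrogen to be roughly midway in flight, with the new bond to C2 still clearly stretched. It thought that C6-C1 would carry the main part of the fragmentation and should be considerably elongated. Overall, the forecaster expected a transition state that would be central in its progress.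

Now to the calculation, starting with the geometry of the saddle point, where the reacting atoms form a ring of six. The optimised structure has a single imaginary frequency of 734i cm-1. The travelling hydrogen comes from a C5-H5 distance of 1.10 Å at the reactant end of the path. At the saddle point the structure shows a C5-H5 distance of 1.29 Å at the transition state and a C2-H5 distance of 1.29 Å. On the new bond to hydrogen, the forecast of 1.45 Å for C2-H5 was 0.16 Å too long.

The next bond to look at is the one between the ethyl group and C1. It starts from a C6-C1 distance of 1.51 Å at the reactant end of the path, and the saddle point has a C6-C1 distance of 1.71 Å at the transition state. The forecast of 2.15 Å for C6-C1 was 0.44 Å too long. The bond from the isopropenyl carbon to oxygen goes from a C2-O4 distance of 1.39 Å at the reactant end of the path to a C2-O4 distance of 2.15 Å at the transition state.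

How far has each bond come? A word on terms: by bond order is meant the Wiberg bond order in the IAO basis, by charge the IAO charge, at B3LYP-D3(BJ)/def2-SVP. For the hydrogen transfer, C5-H5 stands at 51% of its change in bond order at the transition state, and C2-H5 stands at 51% of its change in bond order. For the two skeletal bonds, C6-C1 stands at 27% of its change in bond order, while C2-O4 stands at 74% of its change in bond order. The guess that C6-C1 would carry the main part of the fragmentation does not hold, as C2-O4 is well ahead of it. Seen over the whole ring, on average the four forming and breaking bonds stand at 51% of their change in bond order. As to where the saddle point sits on the way, the blind forecast that the transition state would be central holds: this is a central transition state.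

What remains is the height of the climb. The convention for the energies is this: barriers are counted from the minimum at the reactant end of the path; unless something else is named they are given in electronic energy, in the gas phase, at M06-2X/def2-TZVP//B3LYP-D3(BJ)/def2-SVP. From reactant to the three fragments the calculation gives a reaction energy of 20.3 kcal/mol in electronic energy between the minima at the two ends of the path at M06-2X/def2-TZVP//B3LYP-D3(BJ)/def2-SVP in the gas phase. The saddle point stands for a barrier in electronic energy above the minimum at the reactant end of the path at M06-2X/def2-TZVP//B3LYP-D3(BJ)/def2-SVP in the gas phase that comes to 97.9 kcal/mol. For this climb, the blind forecast of 43.0 kcal/mol for the barrier in electronic energy above the minimum at the reactant end of the path at M06-2X/def2-TZVP//B3LYP-D3(BJ)/def2-SVP in the gas phase was 54.9 kcal/mol too low.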